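As drawn, the step is `C[N-:9][N+:5]#[C:1]c1ccccc1.FC(F)(F)[N:8]=[CH2:2]>>C[N:9]1[N:5]=[C:1](c2ccccc2)[N:8](C(F)(F)F)[CH2:2]1`. C1 carries a phenyl group and is joined to N5 by a triple bond. N5 bears the formal positive charge, and its neighbour N9 bears the formal negative charge and a methyl group. In the other partner, N8 carries a trifluoromethyl group and is doubly bonded to C2, a methylene end.

The step drawn here, read from left to right, is a 1,3-dipolar cycloaddition of a nitrile imine to an imine.

Which bonds must form? The drawn product answers that: C1-N8 forms between the phenyl-bearing carbon and the nitrogen with the trifluoromethyl group, and N9-C2 forms between the methylated nitrogen and the methylene end. N8-C2 drops to a single bond, and C1-N5 is drawn as a double bond in the product. The product holds a ring of five atoms.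

Where was the geometry found? The saddle point and the minima on both sides were optimised at B3LYP-D3(BJ)/def2-SVP. At the saddle point the reacting atoms form a ring of five atoms. All other levels here are single points on those geometries.

How high is the barrier, and how does its number differ from level to level? Barriers are counted from the complex of the two partners; unless something else is named they are given in electronic energy, in the gas phase, at B3LYP-D3(BJ)/def2-SVP. The optimised structures give a barrier of 3.0 kcal/mol in electronic energy above the complex of the two partners at B3LYP-D3(BJ)/def2-SVP in the gas phase.

What do the single points give for the same saddle point? The one with ωB97M-V/def2-TZVP comes to a barrier of 3.1 kcal/mol in electronic energy above the complex of the two partners at ωB97M-V/def2-TZVP//B3LYP-D3(BJ)/def2-SVP in the gas phase. Two single points remain, taken one basis set after the other. The first of them yields a barrier of 4.2 kcal/mol in electronic energy above the complex of the two partners at ωB97X-D/6-311+G(d,p)//B3LYP-D3(BJ)/def2-SVP in the gas phase. The second yields a barrier of 4.3 kcal/mol in electronic energy above the complex of the two partners at ωB97X-D/def2-SVP//B3LYP-D3(BJ)/def2-SVP in the gas phase.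

What separates the two ends of the path? The optimised minima show a -51.0 kcal/mol reaction energy in electronic energy between the minima at the two ends of the path at B3LYP-D3(BJ)/def2-SVP in the gas phase. The single points in the same order bring a -58.3 kcal/mol reaction energy in electronic energy between the minima at the two ends of the path at ωB97M-V/def2-TZVP//B3LYP-D3(BJ)/def2-SVP in the gas phase, then a -56.5 kcal/mol reaction energy in electronic energy between the minima at the two ends of the path at ωB97X-D/6-311+G(d,p)//B3LYP-D3(BJ)/def2-SVP in the gas phase. The last of them brings a -61.0 kcal/mol reaction energy in electronic energy between the minima at the two ends of the path at ωB97X-D/def2-SVP//B3LYP-D3(BJ)/def2-SVP in the gas phase.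

Back at the saddle point, how large is each shift against the level of the geometry? The levels come in the same order as the barriers. Set against B3LYP-D3(BJ)/def2-SVP, ωB97M-V/def2-TZVP//B3LYP-D3(BJ)/def2-SVP moves the barrier, counted from the complex of the two partners, by 0.1 kcal/mol, which counts as about the same, both in electronic energy in the gas phase. For the next single point, set against B3LYP-D3(BJ)/def2-SVP, ωB97X-D/6-311+G(d,p)//B3LYP-D3(BJ)/def2-SVP raises the barrier, counted from the complex of the two partners, by 1.2 kcal/mol, both in electronic energy in the gas phase. For the last one, set against B3LYP-D3(BJ)/def2-SVP, ωB97X-D/def2-SVP//B3LYP-D3(BJ)/def2-SVP raises the barrier, counted from the complex of the two partners, by 1.3 kcal/mol, both in electronic energy in the gas phase.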